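A: Take the step as drawn: `C[C:4]([CH:5]=[CH2:11])(C)[O:8][c:1]1[cH:3][cH:2][c:7](C=C2C(OC(OC2=O)c2ccccc2)=O)cc1F>>C1(OC(OC(C1=C[C:7]1C=C([C:1](=[O:8])[C@@H:3]([CH:2]=1)[CH2:11][CH:5]=[C:4](C)C)F)=O)c1ccccc1)=O`. C4 carries two methyl groups, O8 and C5, and C5 is joined to the methylene end C11. O8 links C4 to the ring carbon C1.

B: What stands next to C1 in the ring?

A: On one side there is a carbon bearing fluorine, and on the other C3, which carries a hydrogen. C2, with its own hydrogen, lies between C3 and C7. C7 lies across the ring from C1 and bears a side chain. That chain runs through a double bond to a six-membered ring with two ester groups and a phenyl group.

B: Which bonds have to change?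

A: C11-C3 forms and C4-O8 breaks. O8-C1 becomes double, and so does C5-C4, while C11-C5 becomes a single bond. In the product C2-C7 is a double bond, and C3 carries its hydrogen and the new chain.

The drawing shows the Claisen rearrangement of an allyl aryl ether.

B: How long are the two drawn bonds at the transition state?

A: The calculation shows a C11-C3 length of 2.21 Å and C4-O8 at 2.22 Å in the transition structure. For comparison, the reactant has C4-O8 of length 1.46 Å at the reactant end, and the product has C11-C3 of length 1.58 Å at the path's end.

B: What do those distances mean for the bonding?

A: For the terms used here, the bond orders are of Wiberg's kind, computed with GFN2-xTB. The computed structure shows a bond order of 0.31 for C11-C3 at the saddle and a bond order of 0.20 for C4-O8.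

B: And the bonds around them, in the ring and in the chain?

A: On the ring side there is a bond order of 1.52 for O8-C1, beside a bond order of 1.17 for C1-C3. In the chain come a bond order of 1.41 for C5-C4 and a bond order of 1.49 for C11-C5. Round the ring stand a bond order of 1.32 for C3-C2 and a bond order of 1.44 for C2-C7.

B: How high is the barrier, then?

A: For the energies, the zero is the path's first minimum, in gas-phase electronic energy, if nothing else is said.

A neural network potential named OrbMol v2 provided both energies and geometries.

This step has a barrier of 31.2 kcal/mol. The path began from one starting conformer.

B: And where does the product stand against the reactant?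

A: The calculation puts the step at a 10.2 kcal/mol reaction energy, from one end of the path to the other. The potential mimics ωB97M-V in def2-TZVPD. One shift fitted to DFT on similar steps lowered the energy of the saddle point by three tenths of a kcal/mol.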